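I start with the drawing. `C[C:8]#[N+:5][CH2-:7].C[C:4](C)=[CH:6]C1CC1>>C[C:8]1=[N:5][CH2:7][C@@H:6](C2CC2)[C:4]1(C)C` On the left, C8 carries a methyl group and a triple bond to N5. N5 bears a formal positive charge, and C7, a methylene end, bears a formal negative charge. In the partner, C4 carries two methyl groups. C6 carries one hydrogen and a cyclopropyl ring. Two bonds must form: C8-C4 and C7-C6. C4-C6 drops to a single bond, and C8-N5 drops to a double bond. The new ring in the product holds five atoms: C8, N5, C7, C6 and C4. The step drawn here, read from left to right, is a 1,3-dipolar cycloaddition of a nitrile ylide to an alkene.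

Now I want energies. The saddle point and the minima on both sides were optimised at B3LYP-D3(BJ)/def2-SVP. Every other level here is a single point on those geometries. I have two questions. How high is the barrier at the geometry's own level? And what does each other level give on these same structures?

The setting, unless another is named: electronic energy, B3LYP-D3(BJ)/def2-SVP, the gas phase, with a barrier measured from the separated molecules. I take the geometry's own level to begin with. The calculation gives a barrier of 7.3 kcal/mol in electronic energy above the separated molecules at B3LYP-D3(BJ)/def2-SVP in the gas phase. For the step as a whole I note a -68.5 kcal/mol reaction energy in electronic energy between the separate, relaxed molecules of the two sides at B3LYP-D3(BJ)/def2-SVP in the gas phase.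

I turn to B3LYP/6-31G(d). Here I find a barrier of 15.3 kcal/mol in electronic energy above the separated molecules at B3LYP/6-31G(d)//B3LYP-D3(BJ)/def2-SVP in the gas phase. The step carries a -61.5 kcal/mol reaction energy in electronic energy between the separate, relaxed molecules of the two sides at B3LYP/6-31G(d)//B3LYP-D3(BJ)/def2-SVP in the gas phase. I write down the shift: set against B3LYP-D3(BJ)/def2-SVP, B3LYP/6-31G(d)//B3LYP-D3(BJ)/def2-SVP raises the barrier, counted from the separated molecules, by 8.0 kcal/mol; both barriers are in electronic energy in the gas phase.

My next level is B3LYP-D3(BJ)/6-31G(d). It yields a barrier of 6.2 kcal/mol in electronic energy above the separated molecules at B3LYP-D3(BJ)/6-31G(d)//B3LYP-D3(BJ)/def2-SVP in the gas phase. The step carries a -71.6 kcal/mol reaction energy in electronic energy between the separate, relaxed molecules of the two sides at B3LYP-D3(BJ)/6-31G(d)//B3LYP-D3(BJ)/def2-SVP in the gas phase. I write down the shift again: set against B3LYP-D3(BJ)/def2-SVP, B3LYP-D3(BJ)/6-31G(d)//B3LYP-D3(BJ)/def2-SVP lowers the barrier, counted from the separated molecules, by 1.1 kcal/mol; both barriers are in electronic energy in the gas phase.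

I stay with this family and take B3LYP-D3(BJ)/def2-TZVP. Here I find a barrier of 9.5 kcal/mol in electronic energy above the separated molecules at B3LYP-D3(BJ)/def2-TZVP//B3LYP-D3(BJ)/def2-SVP in the gas phase. For the step I note a -63.4 kcal/mol reaction energy in electronic energy between the separate, relaxed molecules of the two sides at B3LYP-D3(BJ)/def2-TZVP//B3LYP-D3(BJ)/def2-SVP in the gas phase. Once more the shift: set against B3LYP-D3(BJ)/def2-SVP, B3LYP-D3(BJ)/def2-TZVP//B3LYP-D3(BJ)/def2-SVP raises the barrier, counted from the separated molecules, by 2.2 kcal/mol; both barriers are in electronic energy in the gas phase.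

Then I take the remaining two levels, M06-2X/6-311+G(d,p) and M06-2X/def2-TZVP, in that order. I begin with a barrier of 9.1 kcal/mol in electronic energy above the separated molecules at M06-2X/6-311+G(d,p)//B3LYP-D3(BJ)/def2-SVP in the gas phase. Beside it stands a -75.5 kcal/mol reaction energy in electronic energy between the separate, relaxed molecules of the two sides at M06-2X/6-311+G(d,p)//B3LYP-D3(BJ)/def2-SVP in the gas phase. As a shift, set against B3LYP-D3(BJ)/def2-SVP, M06-2X/6-311+G(d,p)//B3LYP-D3(BJ)/def2-SVP raises the barrier, counted from the separated molecules, by 1.8 kcal/mol; both barriers are in electronic energy in the gas phase. The last level brings a barrier of 10.8 kcal/mol in electronic energy above the separated molecules at M06-2X/def2-TZVP//B3LYP-D3(BJ)/def2-SVP in the gas phase. Beside it stands a -72.2 kcal/mol reaction energy in electronic energy between the separate, relaxed molecules of the two sides at M06-2X/def2-TZVP//B3LYP-D3(BJ)/def2-SVP in the gas phase. As a shift, set against B3LYP-D3(BJ)/def2-SVP, M06-2X/def2-TZVP//B3LYP-D3(BJ)/def2-SVP raises the barrier, counted from the separated molecules, by 3.5 kcal/mol; both barriers are in electronic energy in the gas phase.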